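The bonds to be made and broken can be read straight from the drawing: `C/[N+:1]([O-:6])=[CH:5]/C#N.C/[N:8]=[CH:9]/CC(F)(F)F>>C[N:1]1[O:6][C@@H:9](CC(F)(F)F)[N:8](C)[C@@H:5]1C#N`. C5-N8 is a new bond and O6-C9 is a new bond. C5-N1 drops to a single bond and N8-C9 drops to a single bond, so nothing on the drawing has to be cut all the way through. The product carries N1, O6, C9, N8 and C5 in one ring. The cyano group stays on C5, the trifluoroethyl group stays on C9, and N1 and N8 each keep their methyl group. The formal charges on N1 and O6 are gone on the product side. The step drawn here, read from left to right, is a 1,3-dipolar cycloaddition of a nitrone to an imine.

The saddle point and the minima on both sides were optimised at B3LYP-D3(BJ)/def2-SVP, and each other level here is a single point on those structures. The saddle point is exo, with the reacting atoms in a ring of five atoms. For anyone planning this step, two questions are open. How high is the barrier, and how much does that number depend on the level used? And what happens to the reaction energy across the same levels?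

For the energies, here the level is B3LYP-D3(BJ)/def2-SVP in the gas phase, energies are told in electronic energy and a barrier is measured from the separated molecules, save where something else is named. Starting there, the step has a barrier that comes to 16.2 kcal/mol in electronic energy above the separated molecules at B3LYP-D3(BJ)/def2-SVP in the gas phase. The next single point gives a barrier that comes to 15.7 kcal/mol in electronic energy above the separated molecules at B3LYP-D3(BJ)/6-31G(d)//B3LYP-D3(BJ)/def2-SVP in the gas phase. After that comes a barrier that comes to 21.7 kcal/mol in electronic energy above the separated molecules at B3LYP-D3(BJ)/def2-TZVP//B3LYP-D3(BJ)/def2-SVP in the gas phase. The last entry in the series is a barrier that comes to 20.3 kcal/mol in electronic energy above the separated molecules at M06-2X/def2-TZVP//B3LYP-D3(BJ)/def2-SVP in the gas phase.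

Now the product side against the starting pair. The level of the geometry gives a reaction energy that comes to -19.3 kcal/mol in electronic energy between the separate, relaxed molecules of the two sides at B3LYP-D3(BJ)/def2-SVP in the gas phase. The next single point gives a reaction energy that comes to -19.6 kcal/mol in electronic energy between the separate, relaxed molecules of the two sides at B3LYP-D3(BJ)/6-31G(d)//B3LYP-D3(BJ)/def2-SVP in the gas phase. After that comes a reaction energy that comes to -12.1 kcal/mol in electronic energy between the separate, relaxed molecules of the two sides at B3LYP-D3(BJ)/def2-TZVP//B3LYP-D3(BJ)/def2-SVP in the gas phase. The series closes with a reaction energy that comes to -24.1 kcal/mol in electronic energy between the separate, relaxed molecules of the two sides at M06-2X/def2-TZVP//B3LYP-D3(BJ)/def2-SVP in the gas phase.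

Back to the barrier, which is the number a chemist looks for when planning, with each level now set against the level of the geometry. Taking the same order, from B3LYP-D3(BJ)/def2-SVP to B3LYP-D3(BJ)/6-31G(d)//B3LYP-D3(BJ)/def2-SVP the barrier, counted from the separated molecules, moves by 0.5 kcal/mol: the two values count as about the same; both barriers are in electronic energy in the gas phase. From B3LYP-D3(BJ)/def2-SVP to B3LYP-D3(BJ)/def2-TZVP//B3LYP-D3(BJ)/def2-SVP the barrier, counted from the separated molecules, rises by 5.5 kcal/mol; both barriers are in electronic energy in the gas phase. From B3LYP-D3(BJ)/def2-SVP to M06-2X/def2-TZVP//B3LYP-D3(BJ)/def2-SVP the barrier, counted from the separated molecules, rises by 4.1 kcal/mol; both barriers are in electronic energy in the gas phase.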